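`FC(F)[C@@:1]12O[C@@H:4]([CH:9]=[CH:2]1)[C:7](C(F)(F)F)=[C:6]2C(F)(F)F>>FC(F)[c:1]1o[cH:4][c:7](C(F)(F)F)[c:6]1C(F)(F)F.[CH:2]#[CH:9]`

`FC(F)(F)[C:7]1=[C:6](C(F)(F)F)[C@:1]2(C3CC3)O[C@H:4]1[CH:9]=[CH:2]2>>FC(F)(F)[c:7]1[c:6](C(F)(F)F)[c:1](C2CC2)o[cH:4]1.[CH:2]#[CH:9]`

The two reactions drawn here belong to one class: read from left to right, each is a retro-Diels-Alder loss of an alkyne from a 7-oxanorbornadiene to a furan.

One thing separates the two structures: the group on C1. It's a difluoromethyl group in the difluoromethyl member and a cyclopropyl group, attached through one of its ring carbons, in the cyclopropyl member. Everything else in the drawing is shared. Each reactant is a bicycle with C1 and C4 as its bridgeheads. Three bridges join them: a lone oxygen, the pair C2 and C9 joined by a double bond, and the pair C6 and C7 joined by a double bond. C6 and C7 each carry a trifluoromethyl group.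

Same bond changes in both members. Two bonds break and none forms: C1-C2 breaks, and C4-C9 breaks. Around the ring that stays, C1-C6 rises to a double bond, C7-C4 rises to a double bond, and C6-C7 drops to a single bond. C9-C2 rises to a triple bond.

Worth keeping straight: the varied group sits directly on a reacting atom, C1, one end of the breaking C1-C2 bond.

Products: C1, C6, C7, C4 and the oxygen make up the five-membered furan ring, with the varied group on C1, next to the oxygen, and a hydrogen on C4. C2 and C9 leave as ethyne, the second product in both members.

The energies at both levels rest on the geometries optimised at B3LYP-D3(BJ)/def2-SVP; gaps of 1.0 kcal/mol or less are left uncalled; either member's barrier starts from the reactant at its lowest located minimum; electronic energy and the gas phase hold for every barrier here.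

At M06-2X/def2-TZVP the barrier is 38.5 kcal/mol for the difluoromethyl member and 36.1 kcal/mol for the cyclopropyl member; the gap is 2.4 kcal/mol, and the lower barrier is the cyclopropyl member's.

The barriers at ωB97M-V/def2-TZVP are 42.2 kcal/mol for the difluoromethyl member and 40.2 kcal/mol for the cyclopropyl member; between the two lies a gap of 2.0 kcal/mol, the cyclopropyl member being the lower.

The change from M06-2X/def2-TZVP to ωB97M-V/def2-TZVP moves the difluoromethyl member's barrier by +3.7 kcal/mol and the cyclopropyl member's by +4.1 kcal/mol: the gap (the cyclopropyl member's barrier less the difluoromethyl member's) goes from -2.4 kcal/mol to -2.0 kcal/mol and so moves by 0.4 kcal/mol.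

For the 202 pairs counted in this class, which 157 reactions make up, a barrier's move has a median size of 3.9 kcal/mol, a gap's move one of 0.2 kcal/mol, and eight of ten gaps move by no more than 0.4 kcal/mol; counted over the 83 pairs whose gap is called at M06-2X/def2-TZVP: the same order at ωB97M-V/def2-TZVP in 77, the other order in none, too close to call in 6; this pair is among those counted.

With a further pair of the class in view, the gap at ωB97M-V/def2-TZVP is estimated as the gap at M06-2X/def2-TZVP, plus or minus 0.4 kcal/mol in eight cases of ten; a barrier by itself moves by 3.9 kcal/mol in the median, at least twice as far as a gap (0.2 kcal/mol); how true either level is lies outside these numbers.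

Worked on this pair: a move of 0.4 kcal/mol, within the 0.4 kcal/mol that eight of ten keep; and the order stands: the lower barrier is the cyclopropyl member's at M06-2X/def2-TZVP and at ωB97M-V/def2-TZVP.

How often such an estimate holds was counted on some computed cases of the class; for further cases it may hold less often.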